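The reactant side is a four-membered ring of two carbons and two oxygens joined as a peroxide, with a methyl group on each carbon and a hydroxyl group on one of them: `C[C@:3]1([OH:6])O[O:4][C@@H:7]1C>>C[C:3]1([C@H:7](C)[OH:6])O[O:4]1`. On the product side a three-membered ring of one carbon and two oxygens carries a methyl group and a hydroxyethyl side chain. C3-O4 and C7-O6 form; C3-O6 and C7-O4 break.

Reactant end of the path, transition state, product end: in that order, the labelled atoms' IAO charges, at B3LYP-D3(BJ)/def2-SVP, in e: C3 0.41, 0.45, 0.41; O6 -0.50, -0.50, -0.54; C7 0.08, 0.11, 0.09; O4 -0.24, -0.50, -0.24.

O4 is the peroxide oxygen bonded to the ring carbon that carries a hydrogen, and in the calculation O4 is more negative at the transition state than at either end of the path: by 0.26 e than at the reactant end, by 0.26 e than at the product end. Summed without regard to sign, the charge on the labelled atoms is larger at the transition state than at either end of the path.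

Again reactant end, transition state, product end of the path: the Wiberg orders (IAO basis, at B3LYP-D3(BJ)/def2-SVP) of the bonds that change: C3-O4 0.01, 0.12, 0.92; C7-O6 0.04, 0.48, 0.96; C3-O6 1.02, 0.58, 0.04; C7-O4 0.93, 0.21, 0.03.

C7-O4 is the ring bond from the hydrogen-bearing carbon to the peroxide oxygen, and C3-O4 is the bond that closes the three-membered ring at the carbon holding the hydroxyl group. The computed path shows that at the transition state C7-O4, which breaks, has gone through 80% of its change in bond order, the most among the bonds that form or break, and C3-O4, which forms, through 12%, the least. C7-O6 and C3-O6 are the two bonds of the hydroxyl oxygen, one to each of the neighbouring ring carbons. The transition state has a single imaginary frequency of 611i cm-1; of the stretching of the four forming and breaking bonds in that mode C7-O6 and C3-O6 make up the largest shares, 38% and 34%.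

The Wiberg orders of an atom's own changing bonds, summed at the reactant end of the path, then at the transition state, then at the product end: O4 (C3-O4 and C7-O4): 0.94, 0.33, 0.95, with its lowest value at the transition state. Of every 100 labelled atoms, in the steps computed for this set as this one was, that have two or more changing bonds and are more negative at the transition state than at either end of the path, the sum of these bonds' orders is lowest at the transition state, by 0.10 or more against both ends, in 95, neither lowest nor highest by that much in 5, and highest in 0; O4 is one of the 95 with the lowest sum at the transition state.

For this exchange of the hydroxyl oxygen and the peroxide oxygen between C3 and C7, the calculation gives a 74.5 kcal/mol barrier in electronic energy above the minimum at the reactant end of the path at ωB97M-V/def2-TZVP//B3LYP-D3(BJ)/def2-SVP in the gas phase.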